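`CS[C:1](=[S:4])[O:2][CH2:3][CH2:9]C(=O)C(F)(F)F>>CS[C:1]([SH:4])=[O:2].O=C(C(F)(F)F)[CH:9]=[CH2:3]`

`CS[C:1](=[S:4])[O:2][CH2:3][CH2:9]CC#N>>CS[C:1]([SH:4])=[O:2].N#CC[CH:9]=[CH2:3]`

One class holds both reactions shown: taken from left to right as drawn, either one is a Chugaev elimination.

One group is changed between the two reactions: C9 bears a trifluoroacetyl group in the trifluoroacetyl member and a cyanomethyl group in the cyanomethyl member. The left-hand side of each member is one molecule, a dithiocarbonate in which C1 carries a double-bonded sulfur, S4, and is joined through O2 to C3, with C9 bonded to C3 and bearing H9. The right-hand side of each member is two molecules: a thiol common to both members, and an alkene that bears the changed group. The H9-S4 bond forms. The H9-C9 bond breaks, and the C3-O2 bond breaks. C9-C3 rises to a double bond, O2-C1 rises to a double bond, and C1-S4 drops to a single bond. On each side the changed group stands directly on C9, an atom whose bonds change: on the left-hand side C9 is a saturated carbon, and on the right-hand side it is an alkene carbon. In the trifluoroacetyl member the atom bound to C9 is the carbonyl carbon of the group; in the cyanomethyl member it is a methylene carbon, with the cyano group attached to that carbon.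

In the solvent model no structure is relaxed again: reactants and products stand as optimised in the gas phase; either member's reaction energy is a difference between the separate, relaxed molecules of the two sides: right-hand side less left-hand side; a difference of 1.0 kcal/mol or less is too close to call; above that, the lower reaction energy is the more negative or less positive one; what is compared throughout is the electronic reaction energy at B3LYP-D3(BJ)/def2-SVP.

In the gas phase the reaction energy of the trifluoroacetyl member is 13.6 kcal/mol and that of the cyanomethyl member 16.0 kcal/mol; the two differ by 2.4 kcal/mol, with the trifluoroacetyl member the lower.

Taken in a conductor-like polarizable continuum model of acetonitrile, the reaction energy is 12.9 kcal/mol in the trifluoroacetyl member's case and 15.6 kcal/mol in the cyanomethyl member's, so that the trifluoroacetyl member lies 2.7 kcal/mol lower.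

The cyanomethyl member's reaction energy less the trifluoroacetyl member's equals the energy of an exchange on paper, in which the cyanomethyl member's reaction runs forwards and the trifluoroacetyl member's backwards.

Putting the conductor-like model of acetonitrile in place of the gas phase shifts the trifluoroacetyl member's reaction energy by -0.7 kcal/mol and the cyanomethyl member's by -0.4 kcal/mol: the difference goes from +2.4 kcal/mol to +2.7 kcal/mol, a change of 0.3 kcal/mol.

In this class, where 75 pairs of 92 reactions are counted, signs aside, the median is 0.9 kcal/mol for a reaction energy's shift and 0.5 kcal/mol for a difference's change, and 1.0 kcal/mol bounds the change in eight pairs out of ten; 61 pairs can be ranked in the gas phase, and in the conductor-like model of acetonitrile the ranking is unchanged in 57, reversed in none and lost, as too close, in 4; this pair was itself counted.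

In the case of one more pair from this class, the difference in the conductor-like model of acetonitrile can be put equal to the one in the gas phase, a rule that is off by 1.0 kcal/mol or less eight times out of ten; of the 61 ranked pairs the ranking survives in 57; for a single reaction energy the median shift is 0.9 kcal/mol, above the difference's 0.5 kcal/mol yet under two times that; agreement between the two settings is counted; the accuracy of the continuum model is a separate matter.

For this pair the rule is off by 0.3 kcal/mol, a miss within the 1.0 kcal/mol that covers eight pairs in ten; the ranking is the same both times: the trifluoroacetyl member lies lower in the gas phase and in the conductor-like model of acetonitrile.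

How often such an estimate holds was counted on some computed cases of the class; for further cases it may hold less often.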